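How far along its path does the saddle point of this step lie, and where does that place it among the steps of its class?

At the reactant end of the path, before any bond has started to change, there is one molecule, `O=[c:4]1[o:1][c:2](-c2ccc(-c3ccc(F)cc3)o2)[n:9][s:7]1`. Written out with labels, the step is `O=[c:4]1[o:1][c:2](-c2ccc(-c3ccc(F)cc3)o2)[n:9][s:7]1>>O=[C:4]=[O:1].Fc1ccc(-c2ccc([C:2]#[N+:9][S-:7])o2)cc1`. As drawn, from left to right, this step is a loss of carbon dioxide from a 1,3,4-oxathiazol-2-one to a nitrile sulfide.

Going round the reactant by its labels, the five-membered ring runs C4, O1, C2, N9, S7 and back to C4. C4 is the carbonyl carbon: it holds an exocyclic oxygen by a double bond, and its two ring neighbours are O1 and S7. C2 has O1 and N9 as ring neighbours, and outside the ring it carries a furan ring, joined through a furan carbon next to the furan oxygen. The other furan carbon next to that oxygen bears a phenyl ring, and fluorine sits on the phenyl carbon opposite that link. N9 has C2 and S7 as its neighbours and S7 has N9 and C4, so neither of these two atoms carries a substituent. O1 is likewise bare, bonded to C2 and C4 alone.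

Two bonds break in this step, C2-O1 and S7-C4, and both lie in the ring. Cutting them removes C4, O1 and the exocyclic oxygen as one unit, and that unit is the carbon dioxide `O=[C:4]=[O:1]`. C4-O1 rises to a double bond there, and C4 ends with two neighbours in place of three, while O1 ends with one in place of two.

The atoms left behind form an open chain running from the furan through C2 and N9 to S7: this is the nitrile sulfide `Fc1ccc(-c2ccc([C:2]#[N+:9][S-:7])o2)cc1`. C2-N9 is drawn in it as a triple bond. N9 stays bonded to S7, and as drawn N9 carries a formal positive charge and S7 a formal negative charge, whereas the reactant is drawn with formal charges on none of its atoms. S7 ends as the terminal atom of the chain, with N9 as its one neighbour. The furan, the phenyl ring and the fluorine stand on both sides of the arrow as they are drawn in the reactant, and they stay attached at C2.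

Energies are electronic, at B3LYP-D3(BJ)/def2-SVP in the gas phase, counted from the minimum at the reactant end of the path; how far a bond has come means the share made of its change in Wiberg bond order between the path's two ends. The barrier comes to 35.0 kcal/mol, the reaction energy to +7.7 kcal/mol. At the saddle point C2-O1 measures 2.03 Å (bond order 0.28) and S7-C4 measures 2.18 Å (bond order 0.54). The 44 steps of its class, computed alike, have a median of 62% for how far the two breaking bonds have come at the saddle point, and eight of ten lie between 61% and 63%; here it is 61% on the mean: this step lies at the lower edge of that span, within a point of its end. Up to a reaction energy of +8.6 kcal/mol, their median, these steps make up the less uphill half, with saddle points at a median of 62%; the other half at 62%: within a point of each other: in this class the two halves do not part; this step is of the less uphill half. Beside two other classes computed alike, from the most downhill on, each with its median reaction energy and the median of how far the bonds have come at its saddle points: a 1,3-dipolar cycloaddition of an azomethine ylide to an alkene, 258 steps: -43.0 kcal/mol, 27%; a 1,3-dipolar cycloaddition of a nitrone to an alkene, 415 steps: -20.9 kcal/mol, 39%; this step's class, 44 steps: +8.6 kcal/mol, 62%. Of every 100 steps of this step's class 100 have the bond in C2-O1's place further along at the saddle point, 0 the one in S7-C4's place, and in 0 the two are level or no call can be made; in this step C2-O1 is the further along. A next step of this step's class has one point to allow for around the class's median: eight of ten or more of its steps keep within that. With the geometries unchanged, a better level, ωB97M-V/def2-TZVP, gives this step a barrier of 42.9 kcal/mol and a reaction energy of +17.8 kcal/mol. At ωB97M-V/def2-TZVP the median reaction energy for this step's class would be about +18 kcal/mol in place of +8.6 kcal/mol. At ωB97M-V/def2-TZVP the median reaction energy for the 1,3-dipolar cycloaddition of an azomethine ylide to an alkene would be about -52 kcal/mol in place of -43.0 kcal/mol.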